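The reactant `COC(=O)c1ccc(/[CH:9]=[CH:5]/[CH2:8][O:3][CH:6]=[CH2:2])cc1` is an allyl vinyl ether. O3 joins the vinyl unit, made of C6 and the terminal methylene C2, to the allylic methylene C8. C8 is bonded to C5, and C5 is doubly bonded to C9. C9 carries a benzene ring whose para position holds a methyl ester group, so the ring stands directly on one of the reacting atoms. In the product `COC(=O)c1ccc([C@H:9]([CH2:2][CH:6]=[O:3])[CH:5]=[CH2:8])cc1` the same ring sits on a saturated C9, O3 belongs to an aldehyde, and C8 has become the end of a vinyl group. Reading the two drawings against each other gives the changes. C2-C9 forms. O3-C8 breaks. C6-O3 rises to a double bond and C8-C5 rises to a double bond. C2-C6 drops to a single bond and C5-C9 drops to a single bond. The reacting atoms form a ring of six atoms at the transition state, in the chair shape.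

From the structures alone a forecaster reasoned as follows. The forecaster thought that the conjugation between the aryl ring and the C5-C9 double bond would have to be given up on the way. It reasoned that this loss should add to the barrier of a bare allyl vinyl ether. The forecaster saw no donor group on the terminal carbons that could speed the step. On timing, the forecaster judged the allylic carbon-oxygen bond to be weak and polarizable, so it expected the breaking to run ahead of the making. The transition state was expected to be central, with both bonds partly changed. The path should run in one stage, without an intermediate.

Two conventions are needed for following the path: unless something else is named, an energy here is an electronic energy at B3LYP-D3(BJ)/def2-SVP in the gas phase, and a barrier is counted from the minimum at the reactant end of the path, and the bond orders are of Wiberg's kind, in the IAO basis. The place to look on the reactant side of the summit is the pair of atoms O3 and C8, set against the gap from C2 to C9: at 27% of the stretch of the path in which the bonds change the electronic energy at B3LYP-D3(BJ)/def2-SVP in the gas phase is 23.7 kcal/mol above the minimum at the reactant end of the path, with C2-C9 at 2.51 Å (bond order 0.16), O3-C8 at 1.82 Å (0.58). Where does the summit itself stand? The calculation answers that the transition state comes at 41% of the stretch of the path in which the bonds change. Its height comes out as a 26.1 kcal/mol barrier in electronic energy above the minimum at the reactant end of the path at B3LYP-D3(BJ)/def2-SVP in the gas phase. A single-point energy on the same geometry yields a 31.8 kcal/mol barrier in electronic energy above the minimum at the reactant end of the path at ωB97M-V/def2-TZVP//B3LYP-D3(BJ)/def2-SVP in the gas phase. Regarding the height, the blind forecast of 28.0 kcal/mol for the barrier in electronic energy above the minimum at the reactant end of the path at B3LYP-D3(BJ)/def2-SVP in the gas phase was 1.9 kcal/mol too high, which counts as a hit. As to the place of the summit, the blind forecast that the transition state would be central holds: judged by how far the bond changes have come, the transition state is central.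

Beyond the summit the thing to watch is the contact of the vinyl terminus with the carbon that bears the ring, and what is left between oxygen and the allylic methylene. Close to the product end, at 96% of the stretch of the path in which the bonds change the electronic energy at B3LYP-D3(BJ)/def2-SVP in the gas phase is 0.7 kcal/mol above the minimum at the reactant end of the path, with C2-C9 at 1.68 Å (bond order 0.88), O3-C8 at 2.47 Å (0.03). The question of sequence remains. The blind forecast that O3-C8 would change before C2-C9 along the path holds: along the path C2-C9 lags behind O3-C8. On the number of stages, the forecast that the path would run in one stage holds: along the path the bonds change in one stage.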